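`C[N:6]=[C:7]=Nc1ccc(Cl)cc1.C[C:3](=[O:5])[OH:8]>>C[NH:6]/[C:7](=N/c1ccc(Cl)cc1)[O:5][C:3](C)=[O:8]`

`C[N:6]=[C:7]=Nc1cccc(C(F)(F)F)c1.C[C:3](=[O:5])[OH:8]>>C[NH:6]/[C:7](=N/c1cccc(C(F)(F)F)c1)[O:5][C:3](C)=[O:8]`

Taken from left to right as drawn, each of the two reactions is an addition of a carboxylic acid to a carbodiimide over a ring of six, giving the O-acylisourea.

One group is swapped between the two drawings: the ring on the unlabelled carbodiimide nitrogen is 4-chlorophenyl in the 4-chlorophenyl member and 3-(trifluoromethyl)phenyl in the 3-(trifluoromethyl)phenyl member. Each left-hand side holds two separate molecules. One is the carbodiimide, with a methyl group on N6, and N6 double-bonded to C7. The other is acetic acid, where C3 bears O5 as its carbonyl oxygen and O8 as its hydroxyl oxygen, with H8 on O8. Each right-hand side holds one molecule, the O-acylisourea.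

Set side by side, the two ends of either reaction differ in the same bonds. The right-hand side has N6-H8 and C7-O5, which the left-hand side lacks. O8-H8 is gone. N6-C7 drops to a single bond, O5-C3 drops to a single bond, and C3-O8 rises to a double bond. O5 now links C7 to C3, and O8 is the carbonyl oxygen of the product.

The swapped group stands in the same place on both sides. Its ring is attached to the unlabelled nitrogen, one atom away from C7. That nitrogen is bonded directly to C7, and the ring carbon holding it is the point of attachment. The chlorine sits on the ring carbon opposite that point, and the trifluoromethyl group sits on a ring carbon meta to it.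

For both members the reaction energy is taken between the separate, relaxed molecules of the two sides, right-hand side less left-hand side; a difference of 1.0 kcal/mol or less is too close to call; above that, the lower reaction energy is the more negative or less positive one; at neither level is a structure relaxed again: reactants and products stand as optimised at B3LYP-D3(BJ)/def2-SVP; neither the kind of energy nor the medium changes: each number is an electronic reaction energy in the gas phase.

At M06-2X/def2-TZVP the reaction energy of the 4-chlorophenyl member is -17.9 kcal/mol and that of the 3-(trifluoromethyl)phenyl member -18.9 kcal/mol; neither is named as the lower, since 1.0 kcal/mol is too close to call.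

At ωB97M-V/def2-TZVP, -19.2 kcal/mol is computed as the reaction energy of the 4-chlorophenyl member, -20.4 kcal/mol as that of the 3-(trifluoromethyl)phenyl member, so that the 3-(trifluoromethyl)phenyl member lies 1.2 kcal/mol lower.

Subtracting the 4-chlorophenyl member's reaction energy from the 3-(trifluoromethyl)phenyl member's gives the energy of a formal exchange: the 3-(trifluoromethyl)phenyl member's reaction forwards, the 4-chlorophenyl member's backwards.

Between M06-2X/def2-TZVP and ωB97M-V/def2-TZVP the shifts in reaction energy are -1.3 kcal/mol for the 4-chlorophenyl member, -1.5 kcal/mol for the 3-(trifluoromethyl)phenyl member; with its sign, the difference is -1.0 kcal/mol before and -1.2 kcal/mol after the change, 0.2 kcal/mol apart.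

For this class the count runs over 38 pairs, which draw on 38 reactions: this change of level shifts a reaction energy by 1.0 kcal/mol and the difference within a pair by 0.1 kcal/mol, median sizes; in eight pairs out of ten the difference changes by at most 0.2 kcal/mol; 10 pairs can be ranked at M06-2X/def2-TZVP, and at ωB97M-V/def2-TZVP the ranking is unchanged in 10, reversed in none and lost, as too close, in none; this pair is one of the pairs counted for the class.

If a pair is a new one of this class, estimate the difference at ωB97M-V/def2-TZVP by the one at M06-2X/def2-TZVP; eight times out of ten the two lie within 0.2 kcal/mol; the ranking is kept in 10 of 10 ranked pairs; one reaction energy alone shifts by 1.0 kcal/mol in the median, at least double the 0.1 kcal/mol of a difference; the accuracy of either level is not what these counts test.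

This pair: a change of 0.2 kcal/mol in the difference, within the 0.2 kcal/mol that covers eight pairs in ten; the call is too close at M06-2X/def2-TZVP; at ωB97M-V/def2-TZVP the lower reaction energy belongs to the 3-(trifluoromethyl)phenyl member.

How often such an estimate holds was counted on some computed cases of the class; for further cases it may hold less often.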